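Start at the reactant end of the path, where no bond has begun to change and the two molecules are still apart, and read the scheme as drawn: `COC(=O)C[N+:8](=[CH2:7])[O-:9].C[C:2]#[CH:5]>>COC(=O)C[N:8]1[CH2:7][C:2](C)=[CH:5][O:9]1`. As drawn, from left to right, this step is a 1,3-dipolar cycloaddition of a nitrone to an alkyne.

Take the left side one molecule at a time. The nitrone is `COC(=O)C[N+:8](=[CH2:7])[O-:9]`. Its reacting part is a chain of three atoms: C7, N8 and O9. C7 is a methylene end, carrying two hydrogens and joined to N8 by a double bond. N8 carries the formal positive charge and O9 the formal negative charge, and N8 is the one neighbour of O9. The third group on N8 is a methylene link to a methyl ester. That puts the ester group one carbon away from N8, and none of its atoms is labelled as reacting.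

The alkyne is `C[C:2]#[CH:5]`, which is propyne. C2 and C5 are joined by its triple bond. C2 bears a methyl group. C5 is the terminal end of the alkyne and bears one hydrogen.

Now read across to the product, `COC(=O)C[N:8]1[CH2:7][C:2](C)=[CH:5][O:9]1`. Two bonds form. The new bond C7-C2 joins the methylene end of the nitrone to the alkyne carbon with the methyl group. The new bond O9-C5 joins the oxygen to the alkyne carbon with the hydrogen. C7-N8 drops to a single bond. C2-C5, a triple bond on the left, is a double bond on the right. The formal charges on N8 and O9 are gone from the drawing. Nothing leaves and no hydrogen moves: every atom on the left is there on the right, and the ester arm keeps all its bonds as drawn.

The product is a ring of five atoms, running N8, C7, C2, C5, O9 and back to N8. Around that ring, C7 carries two hydrogens, C2 the methyl group, C5 one hydrogen and N8 the arm with the ester. For anyone drawing this product, the pairing is the thing to get right: methylene carbon to methyl-bearing carbon, oxygen to hydrogen-bearing carbon.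

At the saddle point between the two ends of the path, the reacting atoms C7, N8, O9, C5 and C2 form a ring of five atoms.

Counted from the complex of the two partners, the energies are electronic, at B3LYP-D3(BJ)/def2-SVP in the gas phase; how far a bond has come is measured by the share made of its change in Wiberg bond order from end to end of the path. This step's barrier is 15.1 kcal/mol and its reaction energy -44.2 kcal/mol. The saddle point in numbers: C7-C2 2.19 Å (bond order 0.34) and O9-C5 2.13 Å (bond order 0.31). There the two forming bonds have come 31% of their way on the mean; in its class, 223 steps computed alike, the median is 31% and eight of ten lie between 28% and 33%: this step lies inside that span. Of these steps the half with a reaction energy of -43.3 kcal/mol or under has its saddle points at a median of 29%, the other half at 32%: in this class the bonds have come less far at the saddle points of the more downhill steps; this step is of the more downhill half. Over 87 classes computed alike the classes' saddle points lie at a median of 27% in the most downhill third of the classes, by their median reaction energies (-107.9 kcal/mol to -31.5 kcal/mol), of 39% in the middle third and of 51% in the third at the uphill end (-9.5 kcal/mol to +39.7 kcal/mol); this step's class, at -43.3 kcal/mol, stands in the first third; for related steps textbooks know this direction, the more downhill the earlier the saddle point, as the Hammond postulate. On a next step of this step's class allow for 3 points to either side of the class's median: eight of ten or more of its steps lie within that; less far the more downhill that next step is.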